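What could a forecaster see here, and what not? It had the structures, the bonds marked to change, the level and the medium, and it had no calculated number at all. The reaction as drawn is `c1c(cccc1)[C@@H]1[N:4](C)[C@@H]([C@H]2/C(=N\OC)[C@@H]1CCC2)c1ccccc1.C[CH2:8][Br:7]>>CO/N=C1\[C@H]2CCC[C@@H]1[C@H](c1ccccc1)[N@+:4](C)([CH2:8]C)[C@@H]2c1ccccc1.[Br-:7]`.

As drawn, the step is an SN2 attack on an alkyl halide by a tertiary amine.

In the substrate, N4 carries a methyl group and two ring carbons, and each of those ring carbons bears a phenyl group. In the bromoethane, C8 is the methylene carbon and carries Br7. N4-C8 forms and C8-Br7 breaks. In the product, N4 carries a formal positive charge, and Br7 appears as bromide.

What has to be known? How high the barrier stands, and how long the two changing bonds are at the saddle point.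

The forecaster reasoned that two neutral partners must separate charge here with nothing around them to help. It thought the methyl group and the two phenyl-bearing carbons would hinder the approach to the lone pair of N4. It reasoned that the methyl group of the bromoethane would also hinder attack at C8 from the back. The forecaster expected both effects to push the barrier up compared with a simple amine and a methyl halide. It thought the large substrate with its phenyl rings could partly offset this by stabilising the developing charge. The forecaster guessed a barrier from these opposing effects.

The forecaster reasoned that the bromide would have to be pulled well away before the charge separation paid off. It expected C8-Br7 to be strongly stretched beyond its normal length. It expected the nitrogen to be kept from closing in, so N4-C8 should stay rather long.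

Now for what can be checked, and on what footing.

The origin of energies and structures is OrbMol v2 (a neural network potential).

For the energies, values are gas-phase electronic energy, measured from the complex of both partners, where nothing else is named.

How high is the barrier? The step has a barrier that comes to 43.8 kcal/mol. The blind guess of 30.0 kcal/mol for the barrier lay 13.8 kcal/mol too low. The path started from one starting conformer.

What does the transition state look like? How straight is the line from N4 through C8 to Br7? The computed structure has N4-C8-Br7 at 153° at the saddle.

Next, the bonds themselves. Wiberg bond orders and charges come from GFN2-xTB. The calculation assigns a bond order of 0.50 for C8-Br7 at the saddle point and a bond order of 0.35 for N4-C8.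

Those are orders, so what of the distances? Take the carbon-bromine bond. The calculation sets a C8-Br7 distance of 1.96 Å at the reactant end beside C8-Br7 of length 2.60 Å at the saddle point. The guess of 2.55 Å for C8-Br7 was 0.05 Å too short.

What remains is the nitrogen side. The computed geometry sets an N4-C8 distance of 2.04 Å at the transition state beside N4-C8 at 1.53 Å at the path's product end. The blind forecast of 2.08 Å for N4-C8 at the saddle point ended up 0.04 Å too long. The potential aims to copy ωB97M-V/def2-TZVPD.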